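Every bond stays in place through this step, and the start and the end share one drawing: `O(C(c1[nH]c2c([cH:1][c:4]([NH:5][C:6]([c:7]3cccs3)=[O:2])cn2)c1)=O)C`. What happens here is a turn about the carbon-nitrogen bond of an N-aryl amide. Look at what the drawing gives you. A six-membered ring with one ring nitrogen is fused to a five-membered ring that holds a second ring nitrogen with its hydrogen, and that five-membered ring also carries a methyl ester. C4 belongs to the six-membered ring, with C1 and its hydrogen beside it, and C4 is bonded to N5. N5 holds H5 and C6, and C6 holds O2 and C7, a carbon of a thiophene ring. The moving part is C6-N5, with the fused rings on one end and the carbonyl and thiophene on the other. The energies and structures were obtained with OrbMol v2, which is a neural network potential. The drawing leaves several things open, and you can take them one at a time. Which neighbour of N5 sits on the side of O2 at each end? The side of O2 is held by C4 in the starting form and by H5 in the final form. Follow that turn through the angles. The dihedral angle O2-C6-N5-H5 passes from about 175° in the starting form to 67° at the top of the barrier and to about 0° in the final form. The dihedral angle O2-C6-N5-C4 moves from about 0° in the starting form to -60° at the top of the barrier and to about -165° in the final form. At the top of the barrier both groups on N5 lean toward O2, one on each face of the carbonyl plane. Does the axis stretch on the way? C6-N5 moves from 1.37 Å through 1.45 Å at the top of the barrier to 1.37 Å. What does N5 do with its three neighbours? In the starting form the sum of the three bond angles at N5 is 360°, at the top of the barrier about 335°, in the final form 358°. And the link to the thiophene ring? At the top of the barrier C6-C7 comes to 1.46 Å; it is 1.49 Å in the starting form and 1.49 Å in the final form. Does the fused ring system sit still meanwhile? C4-N5 turns as well on the way, and in the starting form the twist about C4-N5 (zero when flat) is about 5°, at the top of the barrier about 40°, in the final form about 65°. OrbMol v2 mimics ωB97M-V/def2-TZVPD. What does the whole trip cost you? Gas-phase electronic energy is meant, measured from the first minimum. The molecule faces a climb of 13.4 kcal/mol to the saddle point. The path was followed from one starting conformer. The step ends 2.5 kcal/mol above its start. From the far side, the molecule meets a barrier of 10.9 kcal/mol for the way back. Only one of the two paths over the top was followed.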